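`C=C[C:5](C(=O)OC)=[N+:3]=[N-:4].c1cc([C:8]#[CH:7])co1`

Five atoms make the ring in which the bonds change: C5, N3, N4, C8 and C7. Notes to self on one cycloaddition with four alkynes, starting with the 3-furyl member as drawn: `C=C[C:5](C(=O)OC)=[N+:3]=[N-:4].c1cc([C:8]#[CH:7])co1>>C=C[C@:5]1(C(=O)OC)[N:3]=[N:4][C:8](c2ccoc2)=[CH:7]1`. The labels are shared by all four members, which helps.

The diazo ester is the same every time, `C=C[C:5](C(=O)OC)=[N+:3]=[N-:4]`. C5 is the diazo carbon and carries a vinyl group and the methyl ester. N3 sits next to C5 and N4 is the end of the chain. As drawn, N3 has the formal plus charge and N4 the formal minus charge. The alkyne brings C7, the end carbon with its hydrogen, and C8, the inner carbon with the group that varies.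

Two bonds form: C5-C7 and N4-C8. Mind the direction here. The diazo carbon pairs with the alkyne carbon that holds the hydrogen, and the end nitrogen pairs with the alkyne carbon that holds the group. No bond is drawn as breaking outright. C5-N3 drops to a single bond, and C7-C8 goes from triple to double. The product for this member is `C=C[C@@:5]1(C(=O)OC)[CH:7]=[C:8](c2ccoc2)[N:4]=[N:3]1`. In it C5 has four single bonds: to N3, to C7, to the vinyl group and to the ester carbon. Both formal charges are gone from the drawing.

What differs from member to member is the group on C8 and nothing else. That group is attached directly to a ring atom, the carbon that takes up N4. The four alkynes are `C#Cc1ccoc1` (3-furyl), `C#CC(F)F` (difluoromethyl), `C#CCC#N` (cyanomethyl) and `C#Cc1ccco1` (2-furyl).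

They sort into two pairs by the atom attached to C8. In the 3-furyl and 2-furyl members that atom belongs to a five-membered ring with one oxygen in it. The attached ring carbon is bonded to the oxygen in the 2-furyl member and stands one atom away from it in the 3-furyl member. In the difluoromethyl and cyanomethyl members the attached atom is an open-chain carbon with four single bonds. It bears two fluorines and a hydrogen in the difluoromethyl member, and two hydrogens and a cyano group in the cyanomethyl member. The ring at the transition state has five atoms in all four members, and the atoms taking up the new bonds carry the same labels, so neither of these sorts anything.

Open questions. How high is the barrier for each member? Do the two furyl members stand close to each other, and the two open-chain members? What else moves from member to member: the reaction energy, the two forming distances, how evenly the bonds come along?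

The convention for all the energies comes here: unless something else is named, barriers are counted from the separated molecules and given in electronic energy, in the gas phase, at ωB97M-V/def2-TZVP//B3LYP-D3(BJ)/def2-SVP.

Take the 3-furyl member beside the difluoromethyl member: the barrier in electronic energy above the separated molecules at ωB97M-V/def2-TZVP//B3LYP-D3(BJ)/def2-SVP in the gas phase for the 3-furyl member, 20.0 kcal/mol, is higher than that for the difluoromethyl member, 16.9 kcal/mol. Now the remaining two: the barrier in electronic energy above the separated molecules at ωB97M-V/def2-TZVP//B3LYP-D3(BJ)/def2-SVP in the gas phase for the cyanomethyl member, 18.3 kcal/mol, and that for the 2-furyl member, 17.9 kcal/mol, are about the same. Across the four members the calculation spans a range of 3.1 kcal/mol between the lowest and the highest value of the barrier in electronic energy above the separated molecules at ωB97M-V/def2-TZVP//B3LYP-D3(BJ)/def2-SVP in the gas phase in the series.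

One quantity at a time, and the reaction energy comes up next. Closing the ring in the 3-furyl member comes with a reaction energy for the 3-furyl member of -44.0 kcal/mol in electronic energy between the separate, relaxed molecules of the two sides at ωB97M-V/def2-TZVP//B3LYP-D3(BJ)/def2-SVP in the gas phase. The difluoromethyl alkyne has a reaction energy for the difluoromethyl member of -45.6 kcal/mol in electronic energy between the separate, relaxed molecules of the two sides at ωB97M-V/def2-TZVP//B3LYP-D3(BJ)/def2-SVP in the gas phase. With the cyanomethyl alkyne the calculation arrives at a reaction energy for the cyanomethyl member of -46.0 kcal/mol in electronic energy between the separate, relaxed molecules of the two sides at ωB97M-V/def2-TZVP//B3LYP-D3(BJ)/def2-SVP in the gas phase. Then comes a reaction energy for the 2-furyl member of -45.0 kcal/mol in electronic energy between the separate, relaxed molecules of the two sides at ωB97M-V/def2-TZVP//B3LYP-D3(BJ)/def2-SVP in the gas phase.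

On to the geometry of the saddle point. How long are the two forming bonds in each member? The optimised structures have 2.21 Å for C5-C7 and 2.22 Å for N4-C8 at the transition state of the 3-furyl member, and 2.21 Å for C5-C7 and 2.20 Å for N4-C8 at the transition state of the difluoromethyl member. The other two structures stand at 2.23 Å for C5-C7 and 2.19 Å for N4-C8 at the transition state of the cyanomethyl member, and 2.21 Å for C5-C7 and 2.24 Å for N4-C8 at the transition state of the 2-furyl member.

Distances are one view, bond orders another, and for those bond orders are Wiberg bond orders in the IAO basis, at B3LYP-D3(BJ)/def2-SVP. How evenly do the two bonds change? Each member gets one figure for this, starting with a synchronicity of 0.95 at the transition state of the 3-furyl member and a synchronicity of 0.94 at the transition state of the difluoromethyl member. The remaining two are a synchronicity of 0.96 at the transition state of the cyanomethyl member and a synchronicity of 0.93 at the transition state of the 2-furyl member.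

How far along are the bonds at the saddle point? For the furyl pair, on average the two forming bonds stand at 29% of their change in bond order at the transition state of the 3-furyl member, and on average the two forming bonds stand at 29% of their change in bond order at the transition state of the 2-furyl member. For the open-chain pair, on average the two forming bonds stand at 29% of their change in bond order at the transition state of the difluoromethyl member, and on average the two forming bonds stand at 29% of their change in bond order at the transition state of the cyanomethyl member. As for the place of the saddle point on the path, the transition state is early in all four members.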